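Look at the ends of the alkene `[CH2:3]=[CH:1]B(OC)OC` for a start: C1 carries a boron atom with two methoxy groups on it, and C3 is a bare methylene end. Its partner `[N-:2]=[N+:5]=[O:6]` is a chain of three atoms, N2, N5 and O6, with a formal minus charge on terminal N2, a formal plus charge on central N5, and O6 at the far end with no formal charge. The whole step as drawn: `[N-:2]=[N+:5]=[O:6].COB(OC)[CH:1]=[CH2:3]>>COB(OC)[C@@H:1]1[O:6][N:5]=[N:2][CH2:3]1`. As drawn, from left to right, this step is a 1,3-dipolar cycloaddition of nitrous oxide to an alkene.

Note to self, bond by bond. Two bonds form: O6-C1, which ties the oxygen end of the chain to the boron-bearing carbon, and N2-C3, which ties the nitrogen end to the methylene carbon. No pair of atoms comes apart. O6-N5 drops to a single bond, and C1-C3 drops to a single bond. The product `COB(OC)[C@@H:1]1[O:6][N:5]=[N:2][CH2:3]1` is a five-membered ring of C1, O6, N5, N2 and C3, with a double bond between N2 and N5, and both nitrogens are drawn with no formal charge. In it, C1 holds boron, one hydrogen, O6 and C3, and is drawn with a defined configuration; C3 is a ring methylene between C1 and N2.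

Each reaction energy is taken between the separate, relaxed molecules of the two sides; all energies are electronic energies in the gas phase; the two levels differ in how the energy is computed, not in the structures: the geometries are those of B3LYP-D3(BJ)/def2-SVP. This step's reaction energy is -8.4 kcal/mol at M06-2X/def2-TZVP and -10.1 kcal/mol at ωB97M-V/def2-TZVP: the reaction energy shifts by -1.7 kcal/mol. Within the class, over 152 counted steps, the shift has a median of -2.5 kcal/mol, eight of ten from -3.0 kcal/mol to -1.8 kcal/mol; this step, one of those counted, lies over that span. For a further step in this class, its reaction energy at M06-2X/def2-TZVP less 2.5 kcal/mol stands for the one at ωB97M-V/def2-TZVP, allowing 0.7 kcal/mol, as far as that span reaches from the median; what the margin covers is the shift's spread among the counted steps, not the error of either level. Worked on this step, -8.4 kcal/mol less 2.5 kcal/mol makes -10.9 kcal/mol; the calculation at ωB97M-V/def2-TZVP has -10.1 kcal/mol, a gap of 0.8 kcal/mol, outside the margin.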